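Which groups stand at the reacting atoms in `CC(C)/[CH:2]=[S+:6]/[O-:3].c1cncc(C[C:5]#[CH:1])c1>>CC(C)[C@H:2]1[S:6][O:3][CH:1]=[C:5]1Cc1cccnc1`? C2 carries an isopropyl group and one hydrogen. Its neighbour S6 bears the formal positive charge, and O3 bears the formal negative one. C5 carries a methylene group linked to a pyridine ring, and C1 carries hydrogen.

The step drawn here, read from left to right, is a 1,3-dipolar cycloaddition of a sulfine (a thiocarbonyl oxide) to an alkyne. The new bonds C2-C5 and O3-C1 form, and a ring of five atoms closes. C2-S6 drops to a single bond, and C1-C5 drops from a triple to a double bond.

What should the climb cost? The forecaster reasoned that the weak and polarizable carbon-sulfur double bond should lower the distortion cost. It reasoned that an unactivated alkyne with a substituted bond-forming carbon would be a poor partner.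

And what should the whole step release? The forecaster expected a downhill step. It thought that the weak sulfur-oxygen single bond in the ring and the adjacent heteroatoms would temper the energy released.

How high is the barrier, then? Here barriers are counted from the separated molecules; unless something else is named they are given in electronic energy, in the gas phase, at ωB97M-V/def2-TZVP//B3LYP-D3(BJ)/def2-SVP. The calculation arrives at a barrier in electronic energy above the separated molecules at ωB97M-V/def2-TZVP//B3LYP-D3(BJ)/def2-SVP in the gas phase that comes to 21.7 kcal/mol. The blind forecast of 19.0 kcal/mol for the barrier in electronic energy above the separated molecules at ωB97M-V/def2-TZVP//B3LYP-D3(BJ)/def2-SVP in the gas phase lies 2.7 kcal/mol under the calculated value.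

Which kind of energy is meant? Zero-point energy comes in first and brings a barrier in electronic energy with zero-point energy above the separated molecules at ωB97M-V/def2-TZVP//B3LYP-D3(BJ)/def2-SVP in the gas phase that comes to 23.1 kcal/mol. The enthalpy of activation is the heat content of the saddle point minus that of the starting molecules, with vibrational and thermal terms included. For this quantity the calculation has a barrier in enthalpy above the separated molecules at ωB97M-V/def2-TZVP//B3LYP-D3(BJ)/def2-SVP in the gas phase that comes to 22.5 kcal/mol. Free energy is the next kind, with a barrier in free energy (harmonic, 1 atm) above the separated molecules at ωB97M-V/def2-TZVP//B3LYP-D3(BJ)/def2-SVP in the gas phase that comes to 36.6 kcal/mol. Treating the low modes after Grimme leaves a barrier in free energy (low modes after Grimme, 1 atm) above the separated molecules at ωB97M-V/def2-TZVP//B3LYP-D3(BJ)/def2-SVP in the gas phase that comes to 37.5 kcal/mol. The standard state is the remaining choice, with a barrier in free energy (low modes after Grimme, 1 M) above the separated molecules at ωB97M-V/def2-TZVP//B3LYP-D3(BJ)/def2-SVP in the gas phase that comes to 35.6 kcal/mol and, for the harmonic treatment, a barrier in free energy (harmonic, 1 M) above the separated molecules at ωB97M-V/def2-TZVP//B3LYP-D3(BJ)/def2-SVP in the gas phase that comes to 34.7 kcal/mol.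

From where is the climb counted? The two partners can form a complex, and from that minimum the calculation shows a barrier in electronic energy above the complex of the two partners at ωB97M-V/def2-TZVP//B3LYP-D3(BJ)/def2-SVP in the gas phase that comes to 28.2 kcal/mol. Counted from the complex of the two partners the barrier in electronic energy at B3LYP-D3(BJ)/def2-SVP in the gas phase is 9.8 kcal/mol higher than counted from the separated molecules. Keep basis-set superposition in mind: with a double-zeta basis, partners that sit close use each other's basis functions, so the complex and the saddle point both come out a few kcal/mol too low relative to the separated molecules. In free energy this complex gives a barrier in free energy (low modes after Grimme, 1 M) above the complex of the two partners at ωB97M-V/def2-TZVP//B3LYP-D3(BJ)/def2-SVP in the gas phase that comes to 30.0 kcal/mol.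

Where does the step lead? It leads to the ring `CC(C)[C@H]1SOC=C1Cc1cccnc1`. The calculation reports a -53.8 kcal/mol reaction energy in electronic energy between the separate, relaxed molecules of the two sides at ωB97M-V/def2-TZVP//B3LYP-D3(BJ)/def2-SVP in the gas phase. As for the energy of the whole step, the blind forecast of -32.0 kcal/mol for the reaction energy in electronic energy between the separate, relaxed molecules of the two sides at ωB97M-V/def2-TZVP//B3LYP-D3(BJ)/def2-SVP in the gas phase lies 21.8 kcal/mol over the calculated value. The path has a -47.4 kcal/mol reaction energy in electronic energy between the minima at the two ends of the path at ωB97M-V/def2-TZVP//B3LYP-D3(BJ)/def2-SVP in the gas phase. The step also carries a -57.5 kcal/mol reaction energy in electronic energy between the minima at the two ends of the path at B3LYP-D3(BJ)/def2-SVP in the gas phase.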